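`CC(=O)O[C:3]1=[C:8](Cl)[C:10](=[O:5])[C:7](=[O:6])[O:2]1`

Both reactions start from a five-membered ring with two adjacent carbonyl groups and a chlorine on it, and both end the same way: carbon monoxide is lost and the ring opens. O2 is the ring oxygen, bonded to C3 and C7; C7 carries O6, C10 carries O5, C8 carries the chlorine. The two bonds that break are O2-C7 and C7-C10, and C7 departs with O6. Along the way C7-O6 rises to a triple bond, O2-C3 rises to a double bond, C8-C3 drops to a single bond and C10-C8 rises to a double bond, leaving a ketene at C8 and C10.

Only the group on C3 differs: acetoxy in `CC(=O)O[C:3]1=[C:8](Cl)[C:10](=[O:5])[C:7](=[O:6])[O:2]1`, 4-acetylphenyl in `CC(=O)c1ccc([C:3]2=[C:8](Cl)[C:10](=[O:5])[C:7](=[O:6])[O:2]2)cc1`. C3 forms and breaks no bond as drawn, yet two of its bonds change order, and it is bonded to O2, one end of a breaking bond. What does this swap do to the barrier? Does it reach O2-C7, next door to C3, or C7-C10, across the ring?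

Before any energy, one convention: barriers are counted from the reactant at its lowest located minimum; unless something else is named they are given in electronic energy, in the gas phase, at ωB97M-V/def2-TZVP//B3LYP-D3(BJ)/def2-SVP. In the calculation, going from the 4-acetylphenyl member to the acetoxy member lowers the barrier in electronic energy above the reactant at its lowest located minimum at ωB97M-V/def2-TZVP//B3LYP-D3(BJ)/def2-SVP in the gas phase by 10.2 kcal/mol, from 32.6 kcal/mol to 22.4 kcal/mol.

Now to the bonds themselves, and to what has to be known about each transition state. The charges are IAO charges and the bond orders are of Wiberg's kind, in the IAO basis, at B3LYP-D3(BJ)/def2-SVP. O2-C7 is the bond on the atom next to C3. Do its length and the charge on O2 answer to the group? The two members are about the same in the O2-C7 distance and the charge on O2, all at the transition state.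

Next comes C7-C10, the bond across the ring from C3. How long is it in each member? C7-C10 at the transition state of the 4-acetylphenyl member, 2.15 Å, is longer than that bond at the transition state of the acetoxy member, 2.02 Å. Within each member, which of the two breaking bonds has come further? At the transition state of the acetoxy member, C7-C10 is less advanced than O2-C7, and O2-C7 is further along than C7-C10 at the transition state of the 4-acetylphenyl member.

Where on the path do these saddle points stand? The transition state is late in both members. Where does each step end? The reaction energy in electronic energy between the separate, relaxed molecules of the two sides at ωB97M-V/def2-TZVP//B3LYP-D3(BJ)/def2-SVP in the gas phase for the 4-acetylphenyl member, 20.1 kcal/mol, is higher than that for the acetoxy member, 8.8 kcal/mol.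

C7 is the atom that loses both breaking bonds, and C10 is the other end of one of them. What charge sits on each? On C10, the charge on C10 at the transition state of the acetoxy member, 0.40 e, is more negative than that at the transition state of the 4-acetylphenyl member, 0.43 e. On C7, the charge on C7 at the transition state of the 4-acetylphenyl member, 0.26 e, is more negative than that at the transition state of the acetoxy member, 0.31 e.

Does the charge on C7 go along with the barrier here?

In this pair the lower barrier in electronic energy above the reactant at its lowest located minimum at ωB97M-V/def2-TZVP//B3LYP-D3(BJ)/def2-SVP in the gas phase goes with the more positive charge on C7 at the transition state.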